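What can be read off the drawings before any number is asked for? The reactant `[H]/[N:7]=[CH:5]/[C:4](C)=[C:3]=C` is an open chain. N7 carries one hydrogen and is doubly bonded to C5, which carries a hydrogen of its own. C5 is joined to C4, and C4 bears a methyl group. C4 is doubly bonded to C3, the middle carbon of an allene whose outer end is a methylene group. The product `C=[C:3]1[NH:7][CH:5]=[C:4]1C` is a four-membered ring in which that methylene group remains outside the ring on C3.

Which bonds have to change? N7-C3 forms. In the drawings C4-C3 drops to a single bond, C4-C5 rises to a double bond, and C5-N7 drops to a single bond. N7 keeps its hydrogen and C4 its methyl group.

What would one expect from this alone? The forecaster reasoned that the lone pair on N7 already points toward C3, and it reasoned that the middle allene carbon should be the site to accept it. The forecaster judged that closing so small an unsaturated ring should be costly, and that the chain should give up its delocalisation as well. The forecaster concluded that the step should be uphill and that the transition state should therefore come late. The forecaster assumed that no separate intermediate could exist, so that the closure and the shifts of the double bonds should run in one stage. The forecaster thought that the ring penalty, set against the ready placement of the lone pair, should fix the height of the barrier.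

What must be settled before any value is quoted? The conventions: barriers are counted from the minimum at the reactant end of the path; unless something else is named they are given in electronic energy, in the gas phase, at B3LYP-D3(BJ)/def2-SVP; and by bond order is meant the Wiberg bond order in the IAO basis, by charge the IAO charge.

Where do N7 and C3 stand at the start of the stretch that matters? In the calculation, 3% into the stretch of the path in which the bonds change, the electronic energy at B3LYP-D3(BJ)/def2-SVP in the gas phase stands at 18.3 kcal/mol above the minimum at the reactant end of the path; N7-C3 is 2.32 Å long (bond order 0.14).

Where along that stretch is the top? By the computed path, the transition state comes at 44% of the stretch of the path in which the bonds change. On that position, the blind forecast that the transition state would be late does not hold: judged by how far the bond changes have come, the transition state is central.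

How high is the top? The path's own level yields a barrier in electronic energy above the minimum at the reactant end of the path at B3LYP-D3(BJ)/def2-SVP in the gas phase that comes to 34.3 kcal/mol. A second level on the same geometries has a barrier in electronic energy above the minimum at the reactant end of the path at ωB97M-V/def2-TZVP//B3LYP-D3(BJ)/def2-SVP in the gas phase that comes to 35.7 kcal/mol. As to the height, the blind forecast of 32.0 kcal/mol for the barrier in electronic energy above the minimum at the reactant end of the path at B3LYP-D3(BJ)/def2-SVP in the gas phase was 2.3 kcal/mol too low.

What remains to look at beyond the top? The same pair of atoms, N7 and C3, on the product side: 75% into the stretch of the path in which the bonds change, the electronic energy at B3LYP-D3(BJ)/def2-SVP in the gas phase stands at 22.4 kcal/mol above the minimum at the reactant end of the path; N7-C3 is 1.75 Å long (bond order 0.84).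

Does the path pause anywhere between the two ends? The blind forecast that the path would run in one stage holds: the path runs in one stage.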